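`CCOC(=O)[C@@:2](C)([CH2:7][CH:8]=[CH2:1])[CH:4]=[CH2:5]`

Notes to self on this one. C2 is the quaternary centre: it carries a methyl group, an ethyl ester group, a vinyl arm made of C4 and C5, and an allyl arm made of C7, C8 and C1. The step as drawn is `CCOC(=O)[C@@:2](C)([CH2:7][CH:8]=[CH2:1])[CH:4]=[CH2:5]>>CCOC(=O)/[C:2](C)=[CH:4]/[CH2:5][CH2:1][CH:8]=[CH2:7]`. As drawn, from left to right, this step is a Cope rearrangement.

C2 bears four different groups, so C2 is a stereocentre, and the drawing gives it a defined configuration. Both alkene arms end in a methylene: C5 on the vinyl arm, C1 on the allyl arm. C4 and C8 each bear one hydrogen, and C7 is the methylene that ties the allyl arm to C2. Counting along the carbons from C1 through C8, C7, C2 and C4 to C5 gives a chain of six, with a double bond at each end of it. The methyl and ester groups stay on C2 throughout, and the ethyl of the ester lies outside the reacting atoms.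

C1-C5 forms, joining the two methylene ends. C7-C2 breaks, which separates the allyl arm from the quaternary centre. C8-C7 rises to a double bond and C1-C8 drops to a single bond. C2-C4 rises to a double bond and C4-C5 drops to a single bond.

The product is still an open chain. C7 is now its methylene end, C5 and C1 are neighbouring methylenes, and C2 is an alkene carbon bearing the methyl and ester groups. The drawing puts the ester group and C5 trans across the new double bond to C4. At the saddle point the six reacting atoms form a ring, a boat, with the ester carbonyl s-cis to the forming C2-C4 double bond.

Electronic energies in the gas phase, barriers from the reactant at its lowest located minimum; both levels on geometries from B3LYP-D3(BJ)/def2-SVP. 33.6 kcal/mol at B3LYP-D3(BJ)/def2-SVP, 32.6 kcal/mol at B3LYP-D3(BJ)/def2-TZVP: this step's barrier moves by -1.0 kcal/mol between the two. In its class, 506 steps computed alike, the same change comes to -0.3 kcal/mol in the median and to between -1.0 kcal/mol and +0.7 kcal/mol in eight of ten: this step lies at the lower edge of that span. The class's median move, -0.3 kcal/mol, is small: what counts on a next step of this class computed alike is the allowance: the barrier at B3LYP-D3(BJ)/def2-SVP with the median added came within 1.0 kcal/mol of the barrier at B3LYP-D3(BJ)/def2-TZVP in eight of ten or more of these steps. For this step too the sum came within the allowance: 33.3 kcal/mol, 0.7 kcal/mol from its barrier at B3LYP-D3(BJ)/def2-TZVP. On the same geometries the more reliable ωB97M-V/def2-TZVP gives this step a barrier of 43.3 kcal/mol.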